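`O=C(c1ccc([C:10]2=[CH:6][C:5](=[O:2])[C:9](=[O:1])[O:8]2)cc1)C(F)(F)F`

The five-membered ring of the reactant holds O8 between C9 and C10. C10 carries an aryl ring with a trifluoroacetyl group at its para position, and it is drawn double-bonded to C6, which bears the one hydrogen of the ring. C5 and C9 sit side by side as two carbonyl carbons, C5 with O2 and C9 with O1. C9 is bonded to three atoms only, O1, O8 and C5. The step as drawn is `O=C(c1ccc([C:10]2=[CH:6][C:5](=[O:2])[C:9](=[O:1])[O:8]2)cc1)C(F)(F)F>>O=C(c1ccc([C:10]([CH:6]=[C:5]=[O:2])=[O:8])cc1)C(F)(F)F.[C-:9]#[O+:1]`. The step drawn here, read from left to right, is a loss of carbon monoxide from a furan-2,3-dione to an alpha-oxoketene. Two bonds break, O8-C9 and C9-C5, and C9 leaves the ring with O1 as carbon monoxide. In the drawn product, O8 is a carbonyl oxygen on C10, C6-C10 has dropped to a single bond, C6 is double-bonded to C5, and C5 keeps O2 as the ketene terminus, while C9-O1 has risen to a triple bond in the carbon monoxide.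

The forecaster reasoned that a single stage would carry the reactant to the products, since a closed-shell ketene and a closed-shell diatomic would form with no intermediate needed. The forecaster argued that the lone pair on O8 would start the electron flow as O8 began to form a carbonyl to C10. It reasoned that the O8-C9 linkage would weaken in that motion and that C9-C5 would let go as the ketene unit formed. So O8-C9 should change before C9-C5. The transition state was expected to lie central on the path, since both bonds would have to lengthen and the pi system would have to reorganise. The forecaster guessed a height for the barrier from the release of a very stable diatomic.

With the structures read, the path comes next. For the energies along it, energies are given in electronic energy at B3LYP-D3(BJ)/def2-SVP in the gas phase, unless something else is named, and a barrier is counted from the minimum at the reactant end of the path. Bond orders are Wiberg bond orders in the IAO basis and charges are IAO charges.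

Where does the transition state lie? The transition state lies at 49% of the stretch of the path in which the bonds change. Watch O8, C9 and C5 at that point. 49% into the stretch of the path in which the bonds change, the electronic energy at B3LYP-D3(BJ)/def2-SVP in the gas phase stands at 27.7 kcal/mol above the minimum at the reactant end of the path; O8-C9 is 2.08 Å long (bond order 0.24), C9-C5 is 2.06 Å long (0.37). The calculation gives a barrier of 27.7 kcal/mol in electronic energy above the minimum at the reactant end of the path at B3LYP-D3(BJ)/def2-SVP in the gas phase. Beside it stands a barrier of 27.4 kcal/mol in electronic energy above the minimum at the reactant end of the path at ωB97M-V/def2-TZVP//B3LYP-D3(BJ)/def2-SVP in the gas phase. On the height of the climb, the blind forecast of 31.0 kcal/mol for the barrier in electronic energy above the minimum at the reactant end of the path at B3LYP-D3(BJ)/def2-SVP in the gas phase lies 3.3 kcal/mol over the calculated value. The blind forecast that the transition state would be central does not hold: judged by how far the bond changes have come, the transition state is late.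

Do the two bonds to C9 change together or one after the other? The forecast that O8-C9 would change before C9-C5 along the path holds: along the path O8-C9 changes before C9-C5. In figures, O8-C9 is half changed at 26% of the stretch of the path in which the bonds change, and C9-C5 is half changed at 44% of that stretch. At the transition state, C9-C5 is less advanced than O8-C9. For the course of the path as a whole, the blind forecast that the path would run in one stage holds: along the path the bonds change in one stage.

Around C9, one further point of the path remains to be seen. 97% into the stretch of the path in which the bonds change, the electronic energy at B3LYP-D3(BJ)/def2-SVP in the gas phase stands at 22.7 kcal/mol above the minimum at the reactant end of the path; O8-C9 is 2.48 Å long (bond order 0.07), C9-C5 is 2.68 Å long (0.05). At 97% of that stretch the path is not yet at its end: the energy there lies 4.4 kcal/mol above the minimum at the product end of the path. The step has a reaction energy in electronic energy between the minima at the two ends of the path at B3LYP-D3(BJ)/def2-SVP in the gas phase that comes to 18.3 kcal/mol.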